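`C[O:5][CH:4](O)[CH2:9][OH:8]>>C[O:5][CH2:9][CH:4](O)[OH:8]`

Drawn here is a chain of two carbons: one bears a methoxy group and a hydroxyl group, its methylene neighbour bears a second hydroxyl group. Of the oxygen of the methoxy group and the oxygen of the hydroxyl group on the methylene carbon, whose charge changes most on the way to the transition state?

The methoxy group and that hydroxyl group change places between the two carbons: C4-O8 forms, C9-O5 forms, C4-O5 breaks, C9-O8 breaks. The reacting atoms make a ring of four atoms at the transition state.

The IAO charges on the labelled atoms, at B3LYP-D3(BJ)/def2-SVP, in e, each at the reactant end of the path, at the transition state and at the product end: C4 0.27, 0.30, 0.29; O5 -0.39, -0.58, -0.38; C9 -0.04, -0.04, -0.07; O8 -0.53, -0.63, -0.53.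

O5 is the oxygen of the methoxy group, held between its methyl carbon and C4 on the reactant side. In the calculation, on the way to the transition state O5 has become more negative by 0.19 e: the largest such shift among the labelled atoms.

Taken together, the labelled atoms bear more charge, whatever its sign, at the transition state than at either end of the path.

The Wiberg bond orders (IAO basis, at B3LYP-D3(BJ)/def2-SVP) of the bonds that change, again at the reactant end of the path, the transition state and the product end: C4-O8 0.03, 0.34, 0.99; C9-O5 0.01, 0.38, 0.96; C4-O5 0.98, 0.23, 0.03; C9-O8 1.00, 0.47, 0.04.

C4 is the carbon that keeps its unlabelled hydroxyl group on both sides of the drawing, and O8 is the hydroxyl oxygen that starts on the methylene carbon C9. The computed orders show that among the bonds that form or break the one furthest along at the transition state is C4-O5, which breaks, at 78% of its change in bond order; the one least far along is C4-O8, which forms, at 32%.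

The transition state has a single imaginary frequency of 825i cm-1; of the stretching of the four forming and breaking bonds in that mode C9-O8 and C9-O5 make up the largest shares, 36% and 34%.

Added up over the changing bonds that end at one atom, the Wiberg orders at the reactant end of the path, at the transition state and at the product end come to: O5 (C9-O5 and C4-O5): 0.99, 0.61, 0.99, lowest at the transition state.

For this exchange of the methoxy group and the hydroxyl group between C4 and C9 the calculation gives a barrier in electronic energy above the minimum at the reactant end of the path at ωB97M-V/def2-TZVP//B3LYP-D3(BJ)/def2-SVP in the gas phase that comes to 90.3 kcal/mol.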